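On the left of `[CH3:4][OH:7].N#Cc1cccc([C:3](C(F)(F)F)=[O:2])c1>>[CH2:4]=[O:7].N#Cc1cccc([C@@H:3](C(F)(F)F)[OH:2])c1`, C3 carries a trifluoromethyl group and a benzene ring with a cyano group on it, and C3 is double-bonded to O2. The cyano group sits meta to the ring carbon that bears C3. As drawn on the left, C3 has no hydrogen on it. The alcohol `[CH3:4][OH:7]` brings C4, which holds H4, and O7, which holds H7. On the right, the former H4 sits on C3 and the former H7 on O2, and `[CH2:4]=[O:7]` is what remains of the alcohol. H4-C4 and O7-H7 break, while H4-C3 and H7-O2 form. C4-O7 rises to a double bond and C3-O2 drops to a single bond.

The step drawn here, read from left to right, is an uncatalysed transfer of two hydrogens from an alcohol to a carbonyl group.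

From the structures one would expect the two groups on C3 to make that carbon very electrophilic. The forecaster reasoned that breaking H4-C4 on a plain methyl carbon would cost a lot. The forecaster expected that cost to be the main source of the barrier. The forecaster expected C3 to ease the barrier only in part. The forecaster thought the move of H7 to O2 would be cheap, so H7-O2 should change before H4-C3. The forecaster concluded that the transition state would be central, since the reaction should be close to thermoneutral. The path should run in two stages with the proton moving ahead of the hydride.

In the calculation, the level is B3LYP-D3(BJ)/def2-SVP in the gas phase and the energies are given in electronic energy, unless something else is named; a barrier is counted from the complex of the two partners. Throughout, the charges are IAO charges and the bond orders are of Wiberg's kind, in the IAO basis.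

The atoms to watch are H4 and H7. At 26% of the stretch of the path in which the bonds change the electronic energy at B3LYP-D3(BJ)/def2-SVP in the gas phase is 19.5 kcal/mol above the complex of the two partners, with H4-C3 at 1.68 Å (bond order 0.13), H7-O2 at 1.48 Å (0.16), H4-C4 at 1.13 Å (0.81), O7-H7 at 0.99 Å (0.71).

Where does the transition state lie? The transition state comes at 49% of the stretch of the path in which the bonds change. The blind forecast that the transition state would be central holds: judged by how far the bond changes have come, the transition state is central.

How high is that top? The calculation arrives at a barrier in electronic energy above the complex of the two partners at B3LYP-D3(BJ)/def2-SVP in the gas phase that comes to 31.2 kcal/mol. Beside it stands a barrier in electronic energy above the complex of the two partners at ωB97M-V/def2-TZVP//B3LYP-D3(BJ)/def2-SVP in the gas phase that comes to 35.5 kcal/mol. On the height, the blind forecast of 37.0 kcal/mol for the barrier in electronic energy above the complex of the two partners at B3LYP-D3(BJ)/def2-SVP in the gas phase lies 5.8 kcal/mol over the calculated value.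

How far has each bond come at the top? At the transition state, H4-C3, H7-O2, H4-C4 and O7-H7 are about equally far along. For the two new bonds, H4-C3 reaches half of its change at 49% of the stretch of the path in which the bonds change, and H7-O2 reaches half of its change at 48% of that stretch. Concerning the sequence, the blind forecast that H7-O2 would change before H4-C3 along the path stays open: the calculation does not settle it.

How many stages does the path have? The forecast that the path would run in two stages does not hold: the path has a single stage.

H4 and H7 are again the atoms to watch. At 95% of the stretch of the path in which the bonds change the electronic energy at B3LYP-D3(BJ)/def2-SVP in the gas phase is 16.6 kcal/mol above the complex of the two partners, with H4-C3 at 1.11 Å (bond order 0.83), H7-O2 at 0.98 Å (0.76), H4-C4 at 1.76 Å (0.08), O7-H7 at 1.67 Å (0.10).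

At 95% of that stretch the path is not yet at its end: the energy there lies 15.3 kcal/mol above the minimum at the product end of the path. The calculation gives a reaction energy in electronic energy between the minima at the two ends of the path at B3LYP-D3(BJ)/def2-SVP in the gas phase that comes to 1.3 kcal/mol.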